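Bonds come before anything else, so I write down the drawn step: `C[C:2]1=[C:6](C)[C@H:7](C(F)F)[C:8]1=O>>C[C:2](/[C:6](C)=[CH:7]/C(F)F)=[C:8]=O`. C8-C7 has to break. C8-C2 rises to a double bond. C6-C7 rises to a double bond. C2-C6 drops to a single bond. I count one bond that breaks and none that forms. The drawn reactant is a four-membered ring. It carries a methyl group on C2, a methyl group on C6, a difluoromethyl group on C7 and the carbonyl oxygen on C8. As drawn, from left to right, this step is an electrocyclic ring opening of a cyclobutenone to a vinylketene.

Now I have the saddle point to place. Which number do I call the barrier? How far does that number move when the kind of energy changes? From which minimum do I count it? I leave these open and take them in order.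

I need a convention before any energy. What follows is electronic energy at ωB97M-V/def2-TZVP on geometries from B3LYP-D3(BJ)/def2-SVP in the gas phase wherever nothing else is named, with each barrier counted from the reactant at its lowest located minimum. I begin with the bare electronic energy. For this saddle point I write down a barrier of 30.1 kcal/mol in electronic energy above the reactant at its lowest located minimum at ωB97M-V/def2-TZVP//B3LYP-D3(BJ)/def2-SVP in the gas phase.

Now I walk through the other kinds, one term at a time. First I note a barrier of 28.5 kcal/mol in electronic energy with zero-point energy above the reactant at its lowest located minimum at ωB97M-V/def2-TZVP//B3LYP-D3(BJ)/def2-SVP in the gas phase. As a shift, going from electronic energy to electronic energy with zero-point energy at B3LYP-D3(BJ)/def2-SVP in the gas phase lowers the barrier, counted from the reactant at its lowest located minimum, by 1.6 kcal/mol.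

Next I note a barrier of 28.6 kcal/mol in enthalpy above the reactant at its lowest located minimum at ωB97M-V/def2-TZVP//B3LYP-D3(BJ)/def2-SVP in the gas phase. As a shift, going from electronic energy to enthalpy at B3LYP-D3(BJ)/def2-SVP in the gas phase lowers the barrier, counted from the reactant at its lowest located minimum, by 1.6 kcal/mol.

Then I write a barrier of 28.4 kcal/mol in free energy (harmonic, 1 atm) above the reactant at its lowest located minimum at ωB97M-V/def2-TZVP//B3LYP-D3(BJ)/def2-SVP in the gas phase. As a shift, going from electronic energy to free energy (harmonic, 1 atm) at B3LYP-D3(BJ)/def2-SVP in the gas phase lowers the barrier, counted from the reactant at its lowest located minimum, by 1.7 kcal/mol.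

Now I turn to the low modes. The treatment after Grimme gives me a barrier of 28.4 kcal/mol in free energy (low modes after Grimme, 1 atm) above the reactant at its lowest located minimum at ωB97M-V/def2-TZVP//B3LYP-D3(BJ)/def2-SVP in the gas phase.

The standard state is the last switch. For a dissolved species, the standard state is the reference concentration at which its free energy is quoted. With the harmonic modes I take a barrier of 28.4 kcal/mol in free energy (harmonic, 1 M) above the reactant at its lowest located minimum at ωB97M-V/def2-TZVP//B3LYP-D3(BJ)/def2-SVP in the gas phase. With the Grimme treatment I take a barrier of 28.4 kcal/mol in free energy (low modes after Grimme, 1 M) above the reactant at its lowest located minimum at ωB97M-V/def2-TZVP//B3LYP-D3(BJ)/def2-SVP in the gas phase.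

Next comes the starting point of the count. This step has one reactant molecule, and I have no pair of partners to separate. The minimum at the reactant end of the path is a zero of its own. Counting from there, I write a barrier of 30.1 kcal/mol in electronic energy above the minimum at the reactant end of the path at ωB97M-V/def2-TZVP//B3LYP-D3(BJ)/def2-SVP in the gas phase.

Where does the step lead? The path has a reaction energy of 8.4 kcal/mol in electronic energy between the minima at the two ends of the path at B3LYP-D3(BJ)/def2-SVP in the gas phase. The step has a reaction energy of 9.8 kcal/mol in electronic energy between the minima at the two ends of the path at ωB97M-V/def2-TZVP//B3LYP-D3(BJ)/def2-SVP in the gas phase.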